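The forecaster thought at once of a hydrogen hopping between two neighbours. Let us put the structures on the board and follow that thought. We have `C[C@H:6]1C[N:8]1CC#N`, a ring of three atoms with a methyl group and H6 on C6, and a cyanomethyl group on the ring nitrogen N8. On the other side of the arrow stands `C[C-:6]1C[NH+:8]1CC#N`. The ring is still closed there, C6 carries a formal negative charge, and N8 carries a formal positive charge along with the former H6. So two bonds change: C6-H6 breaks and N8-H6 forms. C6 and N8 are already bonded to each other, so the reacting atoms C6, H6 and N8 make a ring of three atoms at the transition state.

Now the reasoning from the structures alone. The forecaster pictured H6 bridging two atoms that are already joined, and it reasoned that the hydrogen would have to travel an awkward arc to reach the lone pair on nitrogen. That geometry alone should make the climb costly, in the forecaster's view. The forecaster argued further that H6 would leave as a proton from a saturated carbon of weak acidity, and it thought that the methyl group would do nothing to help a carbanion. The forecaster held that the cyano group would pull electron density away from N8 and should make that nitrogen a poorer base. The forecaster concluded that the charge-separated product would lie high above the reactant, with no surroundings to ease the charges. From that the forecaster inferred a transition state that should look like the product. It expected the bond from carbon to hydrogen to be considerably stretched, and it expected the bond from nitrogen to hydrogen to be close to its final length. The barrier, the forecaster reasoned, should stand only somewhat above the reaction energy.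

We turn to the calculation, and we begin with the geometry. At the start the calculation gives C6-H6 at 1.10 Å at the reactant end of the path, and where the hydrogen ends up it gives N8-H6 at 1.03 Å at the product end of the path. The saddle point between them shows N8-H6 at 1.21 Å and C6-H6 at 1.36 Å at the transition state. As for the course of the path, the path has a single stage.

How far have the two bonds changed at that point? A word on terms: bond orders are Wiberg bond orders in the IAO basis and charges are IAO charges, at B3LYP-D3(BJ)/def2-SVP. The calculation gives an N8-H6 bond order of 0.49 at the transition state and a C6-H6 bond order of 0.42. Expressed as progress, on average the two forming and breaking bonds stand at 57% of their change in bond order, and the calculation gives a synchronicity of 0.98 at the transition state. For the charges we look at the carbon, where the calculation finds C6 with a charge of -0.01 e at the reactant end of the path and then C6 with a charge of -0.16 e at the transition state. The migrating hydrogen appears as H6 with a charge of 0.22 e.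

Now we need energies, and the convention goes on the board once: energies are given in electronic energy at ωB97M-V/def2-TZVP//B3LYP-D3(BJ)/def2-SVP in the gas phase, unless something else is named, and a barrier is counted from the minimum at the reactant end of the path. Between the two ends, the calculation gives a reaction energy of 54.0 kcal/mol in electronic energy between the minima at the two ends of the path at ωB97M-V/def2-TZVP//B3LYP-D3(BJ)/def2-SVP in the gas phase. For the climb to the saddle point it gives a barrier of 77.6 kcal/mol in electronic energy above the minimum at the reactant end of the path at ωB97M-V/def2-TZVP//B3LYP-D3(BJ)/def2-SVP in the gas phase.

We go through the guesses one at a time. On the forming bond, the blind forecast of 1.28 Å for N8-H6 at the transition state came out 0.07 Å too long, which counts as a hit. On the breaking bond, the forecast of 1.42 Å for C6-H6 came out 0.06 Å too long, which counts as a hit. On the place of the saddle point along the path, the blind forecast that the transition state would be late does not hold: the saddle point is central. On the height of the climb, the blind forecast of 62.0 kcal/mol for the barrier in electronic energy above the minimum at the reactant end of the path at ωB97M-V/def2-TZVP//B3LYP-D3(BJ)/def2-SVP in the gas phase came out 15.6 kcal/mol too low.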